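Two new bonds have to be made and none has to be broken outright in `Cl[C:7]#[N+:4][O-:8].O=C(C1CC1)[CH:6]=[CH2:2]>>O=C(C1CC1)[C@@H:6]1[C:7](Cl)=[N:4][O:8][CH2:2]1`: C7-C6 and O8-C2 form, C7-N4 drops to a double bond and C6-C2 drops to a single bond. The step drawn here, read from left to right, is a 1,3-dipolar cycloaddition of a nitrile oxide to an alkene. The nitrile oxide `Cl[C:7]#[N+:4][O-:8]` offers a reacting chain that runs from C7 through N4 to O8. C7 bears the chlorine atom and no hydrogen, and it is triply bonded to N4. N4 carries a formal positive charge, and O8, its one neighbour besides C7, carries a formal negative charge. The alkene `O=C(C1CC1)[CH:6]=[CH2:2]` is cyclopropyl vinyl ketone, and its double bond joins C6 and C2. C6 bears one hydrogen and the carbonyl carbon, which in turn holds the three-membered cyclopropyl ring, while C2 is the unsubstituted methylene end. The pairing as drawn brings the chlorine-bearing C7 to the acyl-bearing C6, and O8 to the methylene end C2. The carbonyl group and the cyclopropyl ring stand unchanged on both sides of the reaction. N4 and O8 carry no formal charge in the product `O=C(C1CC1)[C@H:6]1[CH2:2][O:8][N:4]=[C:7]1Cl`, which holds a new five-membered ring of O8, N4, C7, C6 and C2 with one carbon-nitrogen double bond in it. In that ring C7 bears the chlorine atom, C6 bears a hydrogen and the cyclopropyl carbonyl group and is drawn as a stereocentre, and C2 is a ring methylene bound to O8. On geometries from B3LYP-D3(BJ)/def2-SVP throughout: electronic energies in the gas phase, with barriers from the complex of the two partners. Counted from the separated molecules this step's barrier at B3LYP-D3(BJ)/def2-SVP is 1.9 kcal/mol: the two first bind to a complex 7.0 kcal/mol below them, and it is from that complex that the climb to the saddle point starts; so the barriers here count from it. Keep basis-set superposition in mind: with a double-zeta basis, partners that sit close use each other's basis functions, so the complex and the saddle point both come out a few kcal/mol too low relative to the separated molecules. +2.5 kcal/mol: by so much this step's barrier moves from B3LYP-D3(BJ)/def2-SVP, 8.9 kcal/mol, to ωB97M-V/def2-TZVP, 11.4 kcal/mol. In its class, 1,474 steps computed alike, the same change comes to +2.7 kcal/mol in the median and to between +1.7 kcal/mol and +3.5 kcal/mol in eight of ten: this step lies inside that span. A next step of this class computed alike: its barrier at B3LYP-D3(BJ)/def2-SVP plus the class's median, give or take 1.0 kcal/mol, is what to expect at ωB97M-V/def2-TZVP: it held in eight of ten or more of these steps. On this step itself 8.9 kcal/mol with the median added gives 11.6 kcal/mol, 0.2 kcal/mol from the 11.4 kcal/mol at ωB97M-V/def2-TZVP: within that allowance; without the median added the miss is 2.5 kcal/mol; this step is one of the 1,474 steps counted.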